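Start with the groups around the reacting atoms in `C[CH:5](N)[C:8](=O)/[CH:1]=[CH:4]/N`. C5 carries a methyl group and an amino group and is bonded to the carbonyl carbon C8. On the other side of C8 comes C1, joined by a double bond to C4, and C4 carries the second amino group. The chain C5, C8, C1, C4 is thus an unbroken run of four carbons, with nitrogen on both of its ends and the carbonyl oxygen on C8.

The product is `C[CH:5](N)[CH:4](N)[CH:1]=[C:8]=O`. Reading one drawing against the other, C5 has left the carbonyl carbon and now sits on C4. The bond C5-C8 breaks, and C5-C4 forms. The bond C1-C4 drops to a single bond, while C8-C1 rises to a double bond. C8 keeps its oxygen and ends up doubly bonded on both sides, as the ketene end of the product. C4 now holds an amino group and, next to it, the carbon with the other amino group and the methyl group. At the saddle point the reacting atoms form a ring of four atoms, C5, C8, C1 and C4: the migrating carbon lets go at one end of the chain while it takes hold at the other.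

For somebody who wants to know whether such a shift of a carbon group is within reach, the questions are plain. How high is the barrier for this step? What does the product cost relative to the starting enaminone? And how much does the answer depend on the level that is named beside it?

A word on conventions comes before any number: what follows is electronic energy at B3LYP-D3(BJ)/def2-SVP in the gas phase wherever nothing else is named, with each barrier counted from the minimum at the reactant end of the path. The geometries, that of the saddle point and those of the minima on both sides, come from this level, and every other level is a single point on them. For the cost of the product, the optimised end points show a reaction energy of 17.9 kcal/mol in electronic energy between the minima at the two ends of the path at B3LYP-D3(BJ)/def2-SVP in the gas phase. Turning to the height of the step, on the geometries optimised at B3LYP-D3(BJ)/def2-SVP, the saddle point's and those of the minima on both sides, the barrier in electronic energy above the minimum at the reactant end of the path in the gas phase comes to 69.5 kcal/mol at B3LYP-D3(BJ)/def2-SVP, 71.3 kcal/mol at B3LYP/def2-SVP and 75.2 kcal/mol at ωB97M-V/def2-TZVP.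

Level by level, the neighbour in name stands next: set against B3LYP-D3(BJ)/def2-SVP, B3LYP/def2-SVP//B3LYP-D3(BJ)/def2-SVP raises the barrier, counted from the minimum at the reactant end of the path, by 1.8 kcal/mol, both in electronic energy in the gas phase. Its energy balance for the step is a reaction energy of 19.4 kcal/mol in electronic energy between the minima at the two ends of the path at B3LYP/def2-SVP//B3LYP-D3(BJ)/def2-SVP in the gas phase. Then the remaining level: set against B3LYP-D3(BJ)/def2-SVP, ωB97M-V/def2-TZVP//B3LYP-D3(BJ)/def2-SVP raises the barrier, counted from the minimum at the reactant end of the path, by 5.7 kcal/mol, both in electronic energy in the gas phase. For the ketene product the same single points yield a reaction energy of 15.0 kcal/mol in electronic energy between the minima at the two ends of the path at ωB97M-V/def2-TZVP//B3LYP-D3(BJ)/def2-SVP in the gas phase.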